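Look at what sits on the reacting atoms in `C[C:9](=O)[NH2:1].C[CH:6](C)[CH:4]=O>>C[C:9](=O)[CH:6](C)C.O=[CH:4][NH2:1]`: C9 carries a methyl group and a carbonyl oxygen, N1 carries two hydrogens, C4 carries a hydrogen and a carbonyl oxygen, and C6 carries a hydrogen and two methyl groups. Steps of two public data sets, computed anew, with the same pattern of forming, breaking and order-changing bonds between the same elements make up its class.

The amide `C[C:9]([NH2:1])=O` is acetamide, with C9 as its carbonyl carbon and N1 as its nitrogen. The aldehyde `C[CH:6](C)[CH:4]=O` is isobutyraldehyde, with C4 as its carbonyl carbon and C6 as the branched carbon right next to it. Each molecule gives up one single bond. In acetamide C9-N1 breaks, the bond between the carbonyl carbon and the nitrogen. In isobutyraldehyde C6-C4 breaks, the bond that ties the aldehyde carbon to the branched carbon. Two new bonds form in the same step: C6-C9 joins the branched carbon to the acetyl carbon, and C4-N1 joins the aldehyde carbon to the nitrogen. At the saddle point C9, N1, C4 and C6 make a ring of four atoms. Neither carbonyl oxygen changes its carbon, and every hydrogen and methyl group stays on the atom that carries it on the left. New on the right are a ketone, `C[C:9](=O)[CH:6](C)C`, methyl isopropyl ketone, in which C9 now bears C6 in place of N1, and formamide, `[NH2:1][CH:4]=O`, in which C4 now bears N1 in place of C6.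

Both barriers are electronic energies in the gas phase, counted from the separated molecules, on geometries from B3LYP-D3(BJ)/def2-SVP. Between B3LYP/def2-SVP and B3LYP-D3(BJ)/def2-SVP this step's barrier moves by -8.5 kcal/mol: from 78.1 kcal/mol to 69.6 kcal/mol. That move has a median of -8.1 kcal/mol in its class (34 steps computed alike) and runs from -9.6 kcal/mol to -6.8 kcal/mol in eight of ten: this step lies inside that span. What to allow for on a next step of this class computed alike: 1.5 kcal/mol around the barrier at B3LYP/def2-SVP with the class's median added, as in eight of ten or more of these steps. This step's own sum, 70.0 kcal/mol, misses its barrier at B3LYP-D3(BJ)/def2-SVP by 0.4 kcal/mol: within the allowance; with nothing added the two barriers lie 8.5 kcal/mol apart; this step is one of the 34 steps counted.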